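`[CuH:1]<-1(<-[CH:4]([C@@H](/C=C/c2c(C(F)(F)F)cccc2)c2c(Cl)cc(Cl)cc2)=[CH2:2]1)<-[C]1N(c2c(cc(C)cc2C)C)C=CN1c1c(cc(cc1C)C)C`

The organic partner is a terminal alkene held side-on on Cu1 through C2 and C4. C2 carries two hydrogens, while C4 carries one hydrogen and a stereogenic carbon that bears a dichlorophenyl ring and an alkenyl chain ending in a trifluoromethylphenyl ring. The step is drawn here, start and end: `[CuH:1]<-1(<-[CH:4]([C@@H](/C=C/c2c(C(F)(F)F)cccc2)c2c(Cl)cc(Cl)cc2)=[CH2:2]1)<-[C]1N(c2c(cc(C)cc2C)C)C=CN1c1c(cc(cc1C)C)C>>[Cu:1]([CH2:2][CH2:4][C@@H](/C=C/c1ccccc1C(F)(F)F)c1ccc(Cl)cc1Cl)<-[C]1N(c2c(C)cc(C)cc2C)C=CN1c1c(cc(cc1C)C)C`. What happens here is an insertion of an alkene into a copper-hydrogen bond that leaves copper on the end carbon. Besides the alkene, Cu1 holds H1 as a hydride. At the start Cu1 bears a dimesityl imidazolylidene carbene. The carbene carbon lies between two nitrogen atoms of its ring and stays on Cu1 from start to end. By the drawing, C4-H1 forms while Cu1-H1 and Cu1-C4 break. C2 stays on Cu1 throughout, and in the product form the organic chain hangs from copper through C2, with C4 now bearing two hydrogens. The stereogenic carbon and both rings of the organic chain stay as drawn. A neural network potential named OrbMol v2 gave both energies and geometries; the potential was trained to reproduce ωB97M-V/def2-TZVPD, and a small network, taught at that level on copper hydride insertions that leave copper on the inner carbon and on like steps at other metals, but on none that leave copper on the end carbon, corrected both geometries and energies. What decided the direction of addition? The direction of addition was fixed by the drawing and not found by the calculation, and the direction that puts Cu1 on C4 is not part of this account. Was any other part of the molecule put to the test? No other reactive group of the molecule was examined. Which spin state applies? The complex was computed as a singlet throughout. Does H1 leave Cu1 before it reaches C4? Cu1-H1 runs from 1.58 Å in the reactant form to 1.63 Å at the saddle, and at the transition state C4-H1 reads 1.60 Å. Does the link from Cu1 to C4 loosen on the way up? Cu1-C4 is 2.04 Å both in the reactant form and at the transition state. Does the alkene link respond to the incoming hydrogen? C4-C2 goes from 1.38 Å in the reactant form to 1.44 Å at the saddle point. What can be said of the shape in the product form? No bond lengths are given for the end, as too few were checked. How much energy does the step ask for? Gas-phase electronic energy is meant, counted from the starting form. This step has an activation barrier of 15.5 kcal/mol. The path was followed from one starting conformer. How does the product form stand against the start? Counted from the start, the final form is 20.4 kcal/mol lower. What do these energies leave aside? Zero-point energy is not part of the electronic energies, while a hydrogen moves in this step.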